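Let us start from what is drawn on the board: `Br[C:7]([CH:5]=[CH2:1])=[CH2:2].FC(F)[CH:4]=[O:3]>>FC(F)[C@@H:4]1[CH2:2][C:7](Br)=[CH:5][CH2:1][O:3]1`. On the left stands the diene `[CH2:1]=[CH:5][C:7](=[CH2:2])Br`, with bromine on C7, and beside it the aldehyde `[O:3]=[CH:4]C(F)F`, with a difluoromethyl group on C4. The second pair swaps the bromine for a tert-butyl group, which gives the diene `[CH2:1]=[CH:5][C:7](=[CH2:2])C(C)(C)C`, and nothing else changes. C7 forms no new bond itself. It sits next to C2, and C2 is the carbon that joins C4. C1, at the other end of the diene, joins O3. The bonds that form are C2-C4 and C1-O3, and the product is a six-membered ring.

What would we expect from these structures? The forecaster reasoned that the two fluorines make C4 strongly electrophilic. It reasoned that the event would hang on how much electron density the diene can deliver from C2 to C4. The tert-butyl group should feed density into the diene and raise its highest filled orbital. The forecaster argued that the inductive pull of bromine would outweigh its lone-pair donation and that the bromo diene would be the poorer nucleophile. The forecaster expected the size of the tert-butyl group to offset part of that electronic advantage. The forecaster concluded that the tert-butyl member would have the lower barrier and named a figure for the gap.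

Turning to the calculation, what follows is electronic energy at ωB97M-V/def2-TZVP on geometries from B3LYP-D3(BJ)/def2-SVP in the gas phase, with each barrier counted from the separated molecules, wherever nothing else is named. The blind forecast that the tert-butyl member would have the lower barrier holds: the barrier in electronic energy above the separated molecules at ωB97M-V/def2-TZVP//B3LYP-D3(BJ)/def2-SVP in the gas phase for the tert-butyl member, 16.4 kcal/mol, is lower than that for the bromo member, 19.0 kcal/mol. On the size of the gap, the blind forecast of 2.0 kcal/mol for the gap by which the tert-butyl member would lie below the other, both barriers taken in electronic energy above the separated molecules at ωB97M-V/def2-TZVP//B3LYP-D3(BJ)/def2-SVP in the gas phase, came out 0.6 kcal/mol too small, which counts as a hit. Between the two dienes in the calculation, the barrier in electronic energy above the separated molecules at ωB97M-V/def2-TZVP//B3LYP-D3(BJ)/def2-SVP in the gas phase of the tert-butyl member lies 2.6 kcal/mol below that of the bromo member.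

Now we look at each transition state. The varied group stands on C7, next to C2. The bond to ask about is C2-C4, and then C1-O3. The bond orders are of Wiberg's kind, in the IAO basis, at B3LYP-D3(BJ)/def2-SVP. C2-C4 is further along than C1-O3 at the transition state of the bromo member, and at the transition state of the tert-butyl member, C2-C4 is further along than C1-O3. Setting the two saddle points side by side on the board, we find that the two members are about the same in the C2-C4 distance, the C1-O3 distance, the mean share of their change in bond order that the two forming bonds have made and the synchronicity, all at the transition state. Along the path, the transition state is early in both members. At the product end of the step, the reaction energy in electronic energy between the separate, relaxed molecules of the two sides at ωB97M-V/def2-TZVP//B3LYP-D3(BJ)/def2-SVP in the gas phase for the tert-butyl member, -36.2 kcal/mol, is lower than that for the bromo member, -34.7 kcal/mol. Finally we turn to the energies from the geometry optimisations themselves, where the barrier in electronic energy above the separated molecules at B3LYP-D3(BJ)/def2-SVP in the gas phase for the bromo member, 12.9 kcal/mol, is higher than that for the tert-butyl member, 8.8 kcal/mol.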